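`C[Si](C)(C)/[CH:6]=[CH:2]/[CH2:3][B:7](Cl)Cl>>C[Si](C)(C)[C@H:6]([CH:2]=[CH2:3])[B:7](Cl)Cl`

`CC(=O)c1ccc(/[CH:6]=[CH:2]/[CH2:3][B:7](Cl)Cl)cc1>>CC(=O)c1ccc([C@H:6]([CH:2]=[CH2:3])[B:7](Cl)Cl)cc1`

One class holds both reactions shown: taken from left to right as drawn, either one is a 1,3-borotropic shift of an allylboron compound.

The trimethylsilyl member and the 4-acetylphenyl member share a three-carbon chain, C3, C2 and C6, and a boron atom, B7, with its two chlorines. On the left-hand side of each reaction, B7 is bonded to C3, a methylene carbon, and the carbon-carbon double bond lies between C2 and C6. Boron and the varied group therefore stand at opposite ends of the chain. On the right-hand side, B7 is bonded to C6, and C3 is the methylene end of a vinyl group. C6 there carries boron, the varied group, one hydrogen and C2, and it is drawn as a stereocentre.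

The right-hand side has the B7-C6 bond, which the left-hand side lacks, and B7-C3 is lost. Along the chain, C3-C2 rises to a double bond and C2-C6 drops to a single bond.

One group is changed from member to member: a trimethylsilyl group in the trimethylsilyl member, a 4-acetylphenyl group in the 4-acetylphenyl member. On both sides of each reaction it sits directly on C6, an atom whose bonds change. The trimethylsilyl group is attached there through silicon, the 4-acetylphenyl group through a ring carbon. The acetyl unit lies further off, para to that ring carbon.

A reaction energy is, for both members, the difference between the reactant and the product, each at its lowest located minimum, left-hand side subtracted from right-hand side; the structures of reactants and products were optimised once, in the gas phase, and both media use them; the level B3LYP-D3(BJ)/def2-SVP and electronic energy are common to the four reaction energies; reaction energies are ranked with their signs, the more negative being the lower, and not ranked at 1.0 kcal/mol or less apart.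

In the gas phase the trimethylsilyl member shows a reaction energy of -5.6 kcal/mol, the 4-acetylphenyl member one of 6.2 kcal/mol: the trimethylsilyl member is lower in reaction energy by 11.8 kcal/mol.

The reaction energies in a conductor-like polarizable continuum model of acetonitrile are -5.9 kcal/mol (the trimethylsilyl member) and 6.6 kcal/mol (the 4-acetylphenyl member): a difference of 12.5 kcal/mol, and the trimethylsilyl member lies lower.

The difference, the 4-acetylphenyl member's reaction energy less the trimethylsilyl member's, is what a formal exchange would cost or give: the 4-acetylphenyl member's reaction forwards together with the trimethylsilyl member's backwards.

Putting the conductor-like model of acetonitrile in place of the gas phase shifts the trimethylsilyl member's reaction energy by -0.3 kcal/mol and the 4-acetylphenyl member's by +0.4 kcal/mol; that takes the difference from +11.8 kcal/mol to +12.5 kcal/mol: a change of 0.7 kcal/mol.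

For this class the count runs over 88 pairs, which draw on 89 reactions: signs aside, the median is 0.3 kcal/mol for a reaction energy's shift and 0.4 kcal/mol for a difference's change, and 0.7 kcal/mol bounds the change in eight pairs out of ten; for the 69 pairs that can be ranked in the gas phase, the ranking in the conductor-like model of acetonitrile is the same in 68, reversed in none and too close to call in 1; this pair is part of that count.

For a pair of the class that was not counted, the difference in the gas phase serves as the estimate in the conductor-like model of acetonitrile, to within 0.7 kcal/mol eight times out of ten; in 68 of the 69 ranked pairs the lower member stays the same; here the difference is no steadier than a single reaction energy, whose median shift is 0.3 kcal/mol against 0.4 kcal/mol; the accuracy of the continuum model is not what these counts test.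

This pair's own difference changes by 0.7 kcal/mol between the two settings, within the rule's 0.7 kcal/mol; the ranking is the same both times: the trimethylsilyl member lies lower in the gas phase and in the conductor-like model of acetonitrile.

How often such an estimate holds was counted on some computed cases of the class; for further cases it may hold less often.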